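In `CC(C)[N-:9]/[N+:6](C)=[N:5]/C.Cl[C:1]#[CH:7]>>CC(C)[N:9]1[N:6](C)[N:5](C)[C:1](Cl)=[CH:7]1`, the terminal nitrogen N9 carries an isopropyl group and the formal negative charge, the central nitrogen N6 carries a methyl group and the formal positive charge, and the other terminal nitrogen N5 carries a methyl group. On the alkyne, C1 bears the chlorine and C7 bears a hydrogen. The new bonds are N5-C1, which joins a methyl-bearing nitrogen to the chlorine-bearing carbon, and N9-C7, which joins the isopropyl-bearing nitrogen to the hydrogen-bearing carbon. The atoms N9, N6, N5, C1 and C7 thereby close a ring of five atoms. As drawn, N5-N6 drops to a single bond, the triple bond C1-C7 becomes a double bond, and both formal charges disappear. The step drawn here, read from left to right, is a 1,3-dipolar cycloaddition of an azimine to an alkyne.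

How high is the saddle point of this step? How does that height change from one kind of energy to the next, and in which direction does each change go? A common reference comes before any number: barriers are counted from the separated molecules; unless something else is named they are given in electronic energy, in the gas phase, at ωB97M-V/def2-TZVP//B3LYP-D3(BJ)/def2-SVP. The bare electronic energy gives a barrier of 15.0 kcal/mol in electronic energy above the separated molecules at ωB97M-V/def2-TZVP//B3LYP-D3(BJ)/def2-SVP in the gas phase. With the zero-point term included, the step has a barrier of 15.9 kcal/mol in electronic energy with zero-point energy above the separated molecules at ωB97M-V/def2-TZVP//B3LYP-D3(BJ)/def2-SVP in the gas phase. Expressed as a shift, going from electronic energy to electronic energy with zero-point energy at B3LYP-D3(BJ)/def2-SVP in the gas phase moves the barrier, counted from the separated molecules, by 0.9 kcal/mol, which counts as about the same. The next kind is enthalpy, where the step has a barrier of 15.3 kcal/mol in enthalpy above the separated molecules at ωB97M-V/def2-TZVP//B3LYP-D3(BJ)/def2-SVP in the gas phase. In the same terms, going from electronic energy to enthalpy at B3LYP-D3(BJ)/def2-SVP in the gas phase moves the barrier, counted from the separated molecules, by 0.3 kcal/mol, which counts as about the same.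

Free energy comes next, and its harmonic form gives a barrier of 27.3 kcal/mol in free energy (harmonic, 1 atm) above the separated molecules at ωB97M-V/def2-TZVP//B3LYP-D3(BJ)/def2-SVP in the gas phase. As a shift, going from electronic energy to free energy (harmonic, 1 atm) at B3LYP-D3(BJ)/def2-SVP in the gas phase raises the barrier, counted from the separated molecules, by 12.3 kcal/mol. Treating the low modes separately gives a barrier of 27.7 kcal/mol in free energy (low modes after Grimme, 1 atm) above the separated molecules at ωB97M-V/def2-TZVP//B3LYP-D3(BJ)/def2-SVP in the gas phase. The corresponding shift is a clause of its own: going from electronic energy to free energy (low modes after Grimme, 1 atm) at B3LYP-D3(BJ)/def2-SVP in the gas phase raises the barrier, counted from the separated molecules, by 12.7 kcal/mol.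

The standard state of a free energy for dissolved species fixes the concentration of each species, whereas the gas-phase convention fixes its pressure. On the concentration scale, the harmonic treatment gives a barrier of 25.4 kcal/mol in free energy (harmonic, 1 M) above the separated molecules at ωB97M-V/def2-TZVP//B3LYP-D3(BJ)/def2-SVP in the gas phase. The treatment of the low modes after Grimme gives a barrier of 25.8 kcal/mol in free energy (low modes after Grimme, 1 M) above the separated molecules at ωB97M-V/def2-TZVP//B3LYP-D3(BJ)/def2-SVP in the gas phase. Measured from the electronic energy, going from electronic energy to free energy (low modes after Grimme, 1 M) at B3LYP-D3(BJ)/def2-SVP in the gas phase raises the barrier, counted from the separated molecules, by 10.8 kcal/mol.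

What remains is where the step leads, namely the ring of the product. The step has a reaction energy in electronic energy between the minima at the two ends of the path at B3LYP-D3(BJ)/def2-SVP in the gas phase that comes to -48.5 kcal/mol. The step has a reaction energy in electronic energy between the minima at the two ends of the path at ωB97M-V/def2-TZVP//B3LYP-D3(BJ)/def2-SVP in the gas phase that comes to -50.0 kcal/mol.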